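Let us begin with what sits on the reacting atoms, reading from the board. On the left we draw `C1CC[CH:3]=[N+:9]([O-:8])C1`, a six-membered ring with C3 double-bonded to N9. N9 carries the formal positive charge and holds O8, which carries the formal negative charge. C3 has one hydrogen and one ring methylene, and N9 has a ring methylene as well. Beside it we draw `C1COC([C:6]#[CH:2])O1`, where C2 is the terminal alkyne carbon with its hydrogen. C6 bears a five-membered ring with two oxygens, attached through the carbon between those oxygens. On the right we draw `C1CC[C@@H:3]2[N:9](C1)[O:8][C:6](C1OCCO1)=[CH:2]2`.

As drawn, from left to right, this step is a 1,3-dipolar cycloaddition of a nitrone to an alkyne.

Two bonds form: C3-C2 and O8-C6. C3-N9 drops to a single bond. C2-C6 is drawn triple on the left and double on the right. The atoms C3, N9, O8, C6 and C2 make up the new ring of the product.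

How high should the climb be? The forecaster reasoned that the substituent on C6 would be a mild inductive acceptor with no conjugation to the triple bond. It reasoned that the alkyne would behave close to a plain terminal alkyne, with a frontier-orbital gap that would not be especially small. The forecaster argued that the stiff linear alkyne would push the barrier up. It thought that the locked ring of the nitrone would add to that cost. And the energy of the whole step? The forecaster reasoned that trading two pi bonds for two sigma bonds would release energy. It expected the double bond kept in the new ring and the ring fusion to take some of that back.

Now we can put energies on the board. The level is ωB97M-V/def2-TZVP//B3LYP-D3(BJ)/def2-SVP in the gas phase, the energies are given in electronic energy and a barrier is counted from the complex of the two partners, unless something else is named. For this step the calculation arrives at a barrier that comes to 15.8 kcal/mol above the complex of the two partners, in electronic energy at ωB97M-V/def2-TZVP//B3LYP-D3(BJ)/def2-SVP in the gas phase. The blind forecast of 16.0 kcal/mol for the barrier in electronic energy above the complex of the two partners at ωB97M-V/def2-TZVP//B3LYP-D3(BJ)/def2-SVP in the gas phase came out 0.2 kcal/mol too high, which counts as a hit.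

Next we turn to the method. Keeping the structures of the saddle point and of the minima on both sides as B3LYP-D3(BJ)/def2-SVP gave them, the barrier in electronic energy above the complex of the two partners in the gas phase is 14.2 kcal/mol at B3LYP-D3(BJ)/def2-SVP, 14.8 kcal/mol at B3LYP/6-31G(d), 14.8 kcal/mol at M06-2X/6-31G(d) and 15.8 kcal/mol at ωB97M-V/def2-TZVP. We can set two of these values against the first of that series. Going from B3LYP-D3(BJ)/def2-SVP to B3LYP/6-31G(d)//B3LYP-D3(BJ)/def2-SVP, in electronic energy in the gas phase, moves the barrier, counted from the complex of the two partners, by 0.6 kcal/mol: the two values count as about the same. And for the other one on the board, going from B3LYP-D3(BJ)/def2-SVP to M06-2X/6-31G(d)//B3LYP-D3(BJ)/def2-SVP, in electronic energy in the gas phase, moves the barrier, counted from the complex of the two partners, by 0.6 kcal/mol: the two values count as about the same.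

Last we wrap the structures in a continuum, with two solvents and two models for each. We take the first solvent in both models. Going from the gas phase to a conductor-like polarizable continuum model of acetonitrile at B3LYP-D3(BJ)/def2-SVP, in electronic energy, moves the barrier, counted from the complex of the two partners, by 0.8 kcal/mol: the two values count as about the same. Going from the gas phase to the SMD (solvation model based on density) continuum model of acetonitrile at B3LYP-D3(BJ)/def2-SVP, in electronic energy, moves the barrier, counted from the complex of the two partners, by 0.3 kcal/mol: the two values count as about the same. Then we take the second solvent in the same way. Going from the gas phase to a conductor-like polarizable continuum model of toluene at B3LYP-D3(BJ)/def2-SVP, in electronic energy, moves the barrier, counted from the complex of the two partners, by 0.4 kcal/mol: the two values count as about the same. Going from the gas phase to the SMD (solvation model based on density) continuum model of toluene at B3LYP-D3(BJ)/def2-SVP, in electronic energy, moves the barrier, counted from the complex of the two partners, by 0.1 kcal/mol: the two values count as about the same.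

That leaves the place where the step leads. The path ends with a -40.7 kcal/mol reaction energy between the minima at the two ends of the path, in electronic energy at B3LYP-D3(BJ)/def2-SVP in the gas phase. The step closes with a -44.8 kcal/mol reaction energy between the minima at the two ends of the path, in electronic energy at ωB97M-V/def2-TZVP//B3LYP-D3(BJ)/def2-SVP in the gas phase. The blind forecast of -36.0 kcal/mol for the reaction energy in electronic energy between the minima at the two ends of the path at ωB97M-V/def2-TZVP//B3LYP-D3(BJ)/def2-SVP in the gas phase came out 8.8 kcal/mol too high.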